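`O=c1o[cH:6][cH:4][cH:3][c:8]1C(F)(F)F.FC(F)(F)[C:5]#[CH:7]>>O=C1O[C@@H:6]2[CH:4]=[CH:3][C@@:8]1(C(F)(F)F)[C:5](C(F)(F)F)=[CH:7]2`

`O=c1o[cH:6][cH:4][cH:3][c:8]1C(F)(F)F.c1csc([C:5]#[CH:7])c1>>O=C1O[C@H:6]2[CH:4]=[CH:3][C@:8]1(C(F)(F)F)[C:5](c1cccs1)=[CH:7]2`

As drawn, from left to right, either reaction is a Diels-Alder reaction of a 2-pyrone with an alkyne.

The single change between the two structures is the group on C5 of the alkyne: a trifluoromethyl group in the trifluoromethyl member, and in the 2-thienyl member a 2-thienyl group, joined through the ring carbon next to sulfur. The other partner is common to both reactions: a pyrone, which is a six-membered unsaturated lactone. Its ring oxygen is bonded to the carbonyl carbon and to C6, and the remaining ring carbons run from C6 through C4 and C3 to C8. C8 stands next to the carbonyl carbon and bears a trifluoromethyl group of its own, present in both members and in both products. The alkyne is terminal, with hydrogen on C7 and the varied group on C5. Two bonds form, C8-C5 and C6-C7, and no bond breaks. In the same step, C3-C4 rises to a double bond, C8-C3 and C4-C6 drop to single bonds, and C5-C7 passes from a triple to a double bond. The varied group therefore sits directly on a reacting atom, C5, which gains a bond to C8. Each product is a bridged bicyclic lactone with C6 and C8 as bridgeheads. Three two-atom bridges link them: the ring oxygen with the carbonyl carbon, C4 with C3, and C7 with C5.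

Two barriers that lie 1.0 kcal/mol or less apart count as too close to call; every barrier below is computed at B3LYP-D3(BJ)/def2-SVP in the gas phase; one set of geometries, from B3LYP-D3(BJ)/def2-SVP, serves both kinds of energy, and the harmonic frequencies come from there too; for either member a barrier is the height above the separated molecules; 298.15 K and 1 atm, ideal gas, are the conditions of the free energies; two freely moving molecules have become one body at the saddle point, which trades translation and rotation for vibration, and the free energy counts this trade where the electronic energy does not.

The barriers in electronic energy are 19.2 kcal/mol for the trifluoromethyl member and 14.1 kcal/mol for the 2-thienyl member: the two lie 5.1 kcal/mol apart, and the 2-thienyl member has the lower barrier.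

The trifluoromethyl member's barrier stands at 33.0 kcal/mol and the 2-thienyl member's at 27.6 kcal/mol in free energy; the 2-thienyl member's is the lower by 5.4 kcal/mol.

From electronic energy to free energy the trifluoromethyl member's barrier moves by +13.8 kcal/mol and the 2-thienyl member's by +13.5 kcal/mol; the 2-thienyl member's barrier less the trifluoromethyl member's makes a gap of -5.1 kcal/mol before the change and of -5.4 kcal/mol after, a move of 0.3 kcal/mol.

Among 533 counted pairs that 315 reactions of the class form, the sizes of the moves have these medians: 13.3 kcal/mol for a barrier, 0.6 kcal/mol for a gap; for eight of ten gaps the move is 1.9 kcal/mol or less; among the 344 pairs with a called gap in electronic energy the order is the same in free energy for 265, the other way round for 4 and too close to call for 75; this pair is among those counted.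

When a further pair of the class is taken up, the gap in electronic energy carries over to free energy as it is, within 1.9 kcal/mol in eight cases of ten; against a gap's 0.6 kcal/mol, a barrier's own median move is 13.3 kcal/mol: twice as much or more; none of these numbers says how accurate the harmonic treatment is.

Worked on this pair: a move of 0.3 kcal/mol, within the allowance of 1.9 kcal/mol; and the order stands: the lower barrier is the 2-thienyl member's in electronic energy and in free energy.

How often such an estimate holds was counted on some computed cases of the class; for further cases it may hold less often.

Outside that comparison, on the same geometries, the more reliable ωB97M-V/def2-TZVP gives electronic barriers of 24.4 kcal/mol for the trifluoromethyl member and 24.0 kcal/mol for the 2-thienyl member. By those values the two barriers are too close to rank. In free energy, by the same corrections as above, they become 38.2 kcal/mol for the trifluoromethyl member and 37.5 kcal/mol for the 2-thienyl member, so there the two barriers are too close to rank.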